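Acetoxy member, then tert-butyl member: `C/[N+:3]([CH2-:8])=[CH:7]\C#N.CC(=O)O[CH:2]=[CH2:9]>>CC(=O)O[C@@H:2]1[CH2:8][N:3](C)[C@H:7](C#N)[CH2:9]1` and `C/[N+:3]([CH2-:8])=[CH:7]\C#N.CC(C)(C)[CH:2]=[CH2:9]>>CC(C)(C)[C@@H:2]1[CH2:8][N:3](C)[C@H:7](C#N)[CH2:9]1`.

The pair shown is made of two reactions of a single class: each time, from left to right as drawn, a 1,3-dipolar cycloaddition of an azomethine ylide to an alkene.

One swap separates the two: the group on C2 is acetoxy in the acetoxy member and tert-butyl in the tert-butyl member. Left-hand side of each: two separate molecules, the same azomethine ylide plus an alkene. In the ylide, N3 carries the positive charge and a methyl group, C8 is the negatively charged methylene end, and C7 is the other end, bearing the cyano group. In the alkene, C9-C2 is the double bond, with C9 an unsubstituted methylene end and C2 bearing the group. Right-hand side of each: one neutral molecule holding a five-membered ring. Its ring atoms run C2, C8, N3, C7, C9. Two bonds are new on the right, the same in both members: C7-C9 forms and C8-C2 forms. No bond breaks outright. C9-C2 drops to a single bond, and the carbon-nitrogen double bond of the ylide is a single bond on the right. The changed group sits directly on C2 on both sides, attached through its oxygen in the acetoxy member and through its quaternary carbon in the tert-butyl member. C2 is itself an atom whose bonds change: on the right it is a ring carbon joined to C8 and C9.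

The level B3LYP-D3(BJ)/def2-SVP and the gas phase are common to the four reaction energies; for both members the reaction energy is taken between the separate, relaxed molecules of the two sides, right-hand side less left-hand side; reactants and products keep the structures optimised at B3LYP-D3(BJ)/def2-SVP, where their harmonic frequencies are computed as well; two reaction energies within 1.0 kcal/mol of each other are too close to call; otherwise the more negative one is named as the lower; in the free energies the temperature is 298.15 K and each molecule is an ideal gas at 1 atm; two molecules end as one in both reactions: translation and rotation are given up for vibration, a loss of entropy that the free energy counts and the electronic energy does not.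

The reaction energies in electronic energy are -58.7 kcal/mol (the acetoxy member) and -57.8 kcal/mol (the tert-butyl member): a difference of 0.9 kcal/mol, too close to call.

In free energy the acetoxy member shows a reaction energy of -39.6 kcal/mol, the tert-butyl member one of -38.4 kcal/mol; the acetoxy member's reaction energy is the lower of the two, by 1.2 kcal/mol.

The tert-butyl member's reaction energy less the acetoxy member's equals the energy of an exchange on paper, in which the tert-butyl member's reaction runs forwards and the acetoxy member's backwards.

The step from electronic energy to free energy changes the reaction energy of the acetoxy member by +19.1 kcal/mol and that of the tert-butyl member by +19.4 kcal/mol; the difference was +0.9 kcal/mol and becomes +1.2 kcal/mol: a change of 0.3 kcal/mol.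

From 354 reactions of this class 381 pairs were formed and counted: this change of the kind of energy shifts a reaction energy by 18.6 kcal/mol and the difference within a pair by 0.5 kcal/mol, median sizes; in eight pairs out of ten the difference changes by at most 1.0 kcal/mol; a lower member can be named in electronic energy in 298 pairs: in free energy the same member is lower in 278, the other in none, and the call is too close in 20; this pair is one of the pairs counted for the class.

For one more pair from the class, no correction is applied: the difference in electronic energy is taken over in free energy, and eight times out of ten that misses by 1.0 kcal/mol or less; of the 298 ranked pairs the ranking survives in 278; one reaction energy alone shifts by 18.6 kcal/mol in the median, at least double the 0.5 kcal/mol of a difference; the counts compare one setting with the other and give no verdict on the harmonic treatment.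

Carried over unchanged, this pair's difference would be off by 0.3 kcal/mol, within the 1.0 kcal/mol allowed; in electronic energy no lower member can be named, while in free energy the acetoxy member lies lower.

How often such an estimate holds was counted on some computed cases of the class; for further cases it may hold less often.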